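The step under discussion is drawn as `COC[B@@H-:9](C)[N+:1](C)=[CH2:6]>>COC[B:9](C)[N:1](C)[CH3:6]`. On the left, B9 carries a methyl group, a methoxymethyl group and the hydrogen H9, and it is bonded to N1. N1 carries a methyl group and is joined by a double bond to the methylene carbon C6. B9 bears the formal negative charge and N1 the formal positive charge. The atoms H9, B9, N1 and C6 thus stand in a chain, with H9 and C6 at its two ends. On the right, N1 carries two methyl groups, one of them built from C6, and neither B9 nor N1 bears a formal charge. Reading across the arrow, H9-C6 forms, B9-H9 breaks and C6-N1 drops to a single bond.

As drawn, from left to right, this step is a hydride shift from boron to carbon in the Lewis adduct of a borane and an imine. The step starts from the Lewis adduct of the borane and the imine, and the B-N bond stays; the saddle point and the path are computed here for that adduct alone, in the gas phase.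

The saddle point and the minima on both sides were optimised at B3LYP-D3(BJ)/def2-SVP, and each of the other levels below is a single point on those geometries. How high is the barrier to moving H9 from B9 to C6? How far does that number differ from one level to the next? And what energy separates the adduct from the product? In what comes, the level is B3LYP-D3(BJ)/def2-SVP in the gas phase, the energies are given in electronic energy and a barrier is counted from the reactant at its lowest located minimum, unless something else is named.

The shifts come before the barriers themselves. Beginning with the dispersion correction, at B3LYP-D3(BJ)/def2-SVP, in electronic energy, the D3(BJ) dispersion term moves the barrier, counted from the reactant at its lowest located minimum, by 0.5 kcal/mol: the two values count as about the same. Keeping the functional and turning to another basis set, in electronic energy in the gas phase, the change from B3LYP-D3(BJ)/def2-SVP to B3LYP-D3(BJ)/def2-TZVP//B3LYP-D3(BJ)/def2-SVP moves the barrier, counted from the reactant at its lowest located minimum, by 0.2 kcal/mol: the two values count as about the same. Functional and basis set both change in the next case: in electronic energy in the gas phase, the change from B3LYP-D3(BJ)/def2-SVP to M06-2X/6-31G(d)//B3LYP-D3(BJ)/def2-SVP moves the barrier, counted from the reactant at its lowest located minimum, by 0.2 kcal/mol: the two values count as about the same. With both changed again, in electronic energy in the gas phase, the change from B3LYP-D3(BJ)/def2-SVP to PBE0-D3(BJ)/def2-TZVP//B3LYP-D3(BJ)/def2-SVP lowers the barrier, counted from the reactant at its lowest located minimum, by 2.3 kcal/mol. For the remaining level, where the basis set stays and the functional changes, in electronic energy in the gas phase, the change from B3LYP-D3(BJ)/def2-SVP to ωB97X-D/def2-SVP//B3LYP-D3(BJ)/def2-SVP moves the barrier, counted from the reactant at its lowest located minimum, by 0.5 kcal/mol: the two values count as about the same.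

As for the barriers themselves, on the geometries optimised at B3LYP-D3(BJ)/def2-SVP, the saddle point's and those of the minima on both sides, the barrier in electronic energy above the reactant at its lowest located minimum in the gas phase comes to 31.1 kcal/mol at B3LYP-D3(BJ)/def2-SVP, 31.6 kcal/mol at B3LYP/def2-SVP, 31.3 kcal/mol at B3LYP-D3(BJ)/def2-TZVP, 31.3 kcal/mol at M06-2X/6-31G(d), 28.8 kcal/mol at PBE0-D3(BJ)/def2-TZVP and 30.6 kcal/mol at ωB97X-D/def2-SVP.

Now the reaction energies, in the same order of levels. Between adduct and product the calculation places a reaction energy that comes to -31.0 kcal/mol between the reactant and the product, each at its lowest located minimum, in electronic energy at B3LYP-D3(BJ)/def2-SVP in the gas phase. Next stands a reaction energy that comes to -32.0 kcal/mol between the reactant and the product, each at its lowest located minimum, in electronic energy at B3LYP/def2-SVP//B3LYP-D3(BJ)/def2-SVP in the gas phase, and then a reaction energy that comes to -30.1 kcal/mol between the reactant and the product, each at its lowest located minimum, in electronic energy at B3LYP-D3(BJ)/def2-TZVP//B3LYP-D3(BJ)/def2-SVP in the gas phase. The series goes on with a reaction energy that comes to -31.2 kcal/mol between the reactant and the product, each at its lowest located minimum, in electronic energy at M06-2X/6-31G(d)//B3LYP-D3(BJ)/def2-SVP in the gas phase, and then comes a reaction energy that comes to -31.9 kcal/mol between the reactant and the product, each at its lowest located minimum, in electronic energy at PBE0-D3(BJ)/def2-TZVP//B3LYP-D3(BJ)/def2-SVP in the gas phase. It closes with a reaction energy that comes to -33.4 kcal/mol between the reactant and the product, each at its lowest located minimum, in electronic energy at ωB97X-D/def2-SVP//B3LYP-D3(BJ)/def2-SVP in the gas phase.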